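`C[C:7]([CH:1]=[CH2:9])=[CH2:6].FC(F)[CH:4]=[O:8]`

Start with what does not change. Both reactions use the same aldehyde, with its difluoromethyl group on C4 and its carbonyl between C4 and O8. Both use the same four-carbon chain, C6, C7, C1 and C9, with double bonds at C6-C7 and C1-C9. I write the methyl member down: `C[C:7]([CH:1]=[CH2:9])=[CH2:6].FC(F)[CH:4]=[O:8]>>C[C:7]1=[CH:1][CH2:9][C@H:4](C(F)F)[O:8][CH2:6]1`. Now the bromo member: `Br[C:7]([CH:1]=[CH2:9])=[CH2:6].FC(F)[CH:4]=[O:8]>>FC(F)[C@@H:4]1[CH2:9][CH:1]=[C:7](Br)[CH2:6][O:8]1`.

One thing differs. The group on C7 is methyl in one reaction and bromo in the other.

Next I read the bonds. C9-C4 forms. C6-O8 forms. A ring of six atoms closes, running C7, C1, C9, C4, O8, C6. C1-C7 rises to a double bond. C9-C1 drops to a single bond, and so do C7-C6 and C4-O8.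

Where does the group sit? C7 gains no new bond. C7 is joined directly to C6, and C6 takes the new bond to O8. So the change stands next to a reacting atom, on the oxygen side of the ring.

That leaves me with questions. How high is the barrier for each group? What happens at C6-O8, the bond beside the change? How evenly do the two new bonds come along?

I take the barrier now. Unless something else is named, an energy here is an electronic energy at ωB97M-V/def2-TZVP on geometries from B3LYP-D3(BJ)/def2-SVP in the gas phase and a barrier is counted from the separated molecules. Going from the bromo member to the methyl member lowers the barrier in electronic energy above the separated molecules at ωB97M-V/def2-TZVP//B3LYP-D3(BJ)/def2-SVP in the gas phase by 1.1 kcal/mol, from 20.8 kcal/mol to 19.7 kcal/mol.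

On to the transition states. Bond orders are Wiberg bond orders in the IAO basis and charges are IAO charges, at B3LYP-D3(BJ)/def2-SVP.

I start with C6-O8, the new bond beside the group. How does it stand against C9-C4 in the methyl member? At the transition state of the methyl member, C6-O8 is less advanced than C9-C4.

O8 is the partner of C6 in that bond, and I want its charge in each member. The charge on O8 at the transition state of the methyl member, -0.46 e, is more negative than that at the transition state of the bromo member, -0.43 e.

How evenly do the two bonds change? The synchronicity at the transition state of the bromo member, 0.85, is larger than that at the transition state of the methyl member, 0.78.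

Where on the path does each transition state stand? The transition state is early in both members.

I check the carbons at the ends of the new bonds, and the progress of those bonds. The two members are about the same in the mean share of their change in bond order that the two forming bonds have made, the charge on C9, the charge on C6 and the charge on C4, all at the transition state.

Now the end of the step, with the ring closed in both reactions. The reaction energy in electronic energy between the separate, relaxed molecules of the two sides at ωB97M-V/def2-TZVP//B3LYP-D3(BJ)/def2-SVP in the gas phase for the bromo member, -34.6 kcal/mol, and that for the methyl member, -34.4 kcal/mol, are about the same.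

One more look at the two barriers, and I stop. The barrier in electronic energy above the separated molecules at B3LYP-D3(BJ)/def2-SVP in the gas phase for the bromo member, 14.8 kcal/mol, is higher than that for the methyl member, 12.7 kcal/mol.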